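`C[C:2](C)=[N+:3](c1ccccc1Cl)[BH3-:6]`

Take the drawing in front of you and start with what sits on each reacting atom. C2 carries two methyl groups and is joined to N3 by a double bond. N3 bears a positive formal charge, and besides C2 it holds a benzene ring and B6. That ring has a chlorine on the carbon next to the one attached to N3. B6 bears the negative formal charge and carries three hydrogens, and you will want to pick out one of them, H6. So C2 and B6 are both neighbours of N3. Here is the step as drawn, with its labels: `C[C:2](C)=[N+:3](c1ccccc1Cl)[BH3-:6]>>C[CH:2](C)[N:3](c1ccccc1Cl)[BH2:6]`. On the right you find the former H6 on C2 beside the two methyl groups, B6 left with two hydrogens, and neither N3 nor B6 with a formal charge.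

The step drawn here, read from left to right, is a hydride shift from boron to carbon in the Lewis adduct of a borane and an imine. The step starts from the Lewis adduct of the borane and the imine, and the B-N bond stays; this calculation treats that adduct alone, in the gas phase.

Set the two sides against each other and you have your list of bonds. H6-C2 forms. B6-H6 breaks. C2-N3 drops to a single bond: you saw it double on the left, and on the right it is single. The ring and its chlorine stand on N3 on both sides of the arrow. Follow H6 in the drawing: it leaves B6 and ends on C2, so you are tracking a hydrogen from one neighbour of N3 to the other.

Two conventions come next, and then we walk the path. What follows is electronic energy at B3LYP-D3(BJ)/def2-SVP in the gas phase wherever nothing else is named, with each barrier counted from the minimum at the reactant end of the path. Also, by bond order is meant the Wiberg bond order in the IAO basis.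

Now look at H6 and its neighbours C2 and B6: 1% into the stretch of the path in which the bonds change, the electronic energy at B3LYP-D3(BJ)/def2-SVP in the gas phase stands at 24.8 kcal/mol above the minimum at the reactant end of the path; H6-C2 is 2.11 Å long (bond order 0.05), B6-H6 is 1.24 Å long (0.88).

Where does the transition state lie? The transition state lies at 9% of the stretch of the path in which the bonds change. How high does the climb go? The calculation finds a barrier of 25.1 kcal/mol in electronic energy above the minimum at the reactant end of the path at B3LYP-D3(BJ)/def2-SVP in the gas phase, and beside it a barrier of 25.3 kcal/mol in electronic energy above the minimum at the reactant end of the path at ωB97M-V/def2-TZVP//B3LYP-D3(BJ)/def2-SVP in the gas phase. How far have the forming and breaking bonds come at that point? The two forming and breaking bonds have made 11% of their change in bond order at the transition state, on average: by that measure (under 40% early, over 60% late) it is early; where it lies on the way, in per cent of the stretch, is another measure. The path runs in two stages through a single transition state, with no minimum between them.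

And what do H6-C2 and B6-H6 look like further on? 50% into the stretch of the path in which the bonds change, the electronic energy at B3LYP-D3(BJ)/def2-SVP in the gas phase stands at 10.6 kcal/mol above the minimum at the reactant end of the path; H6-C2 is 1.18 Å long (bond order 0.66), B6-H6 is 1.51 Å long (0.24).

The point at 50% of that stretch is not the path's end: its energy stands 34.1 kcal/mol above the minimum at the product end of the path. The whole step has a reaction energy of -23.5 kcal/mol in electronic energy between the minima at the two ends of the path at B3LYP-D3(BJ)/def2-SVP in the gas phase.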